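In `Clc1cccc(/[N:1]=[CH:5]/[CH:2]=[N+:9]=[N-:3])c1>>Clc1cccc(-[n:1]2[n:3][n:9][cH:2][cH:5]2)c1`, N1-N3 is the one bond that has to be made, between the two ends of a five-atom chain. As drawn, from left to right, this step is a ring closure of an alpha-diazoimine to a 1,2,3-triazole.

Which bond has to be broken? None is drawn as broken; N1-C5 and C2-N9 drop to single bonds, and C5-C2 rises to a double bond.

What sits at the reacting atoms in the reactant? N1 is the imine nitrogen, and it bears the meta-chlorophenyl ring as well as its double bond to C5. C5 and C2 each carry one hydrogen. C2 is the carbon of the diazo group, N9 is its central nitrogen with the formal positive charge, and N3 is its terminal nitrogen with the formal negative charge.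

What is new in the product? A five-membered ring of N1, N3, N9, C2 and C5 now stands there. N1 bears the aryl group and two ring neighbours, and the formal charges are gone.

Barriers from the reactant at its lowest located minimum, in electronic energy, in the gas phase, on geometries optimised at B3LYP-D3(BJ)/def2-SVP. The barrier of this step: 8.4 kcal/mol at B3LYP/def2-SVP; 7.5 kcal/mol at B3LYP-D3(BJ)/def2-SVP; the move, -0.9 kcal/mol. Of its class 80 steps are computed alike: for them that move has a median of -0.6 kcal/mol, and eight of ten lie between -1.1 kcal/mol and +0.1 kcal/mol: this step lies inside that span. Here the allowance outweighs the class's median move, -0.6 kcal/mol; what carries over to a next step computed alike is the barrier at B3LYP/def2-SVP plus the class's median, with an allowance of 0.7 kcal/mol, as an estimate of the barrier at B3LYP-D3(BJ)/def2-SVP: of the steps counted, eight of ten or more bear that out. With nothing added this step's barrier at B3LYP/def2-SVP lies 0.9 kcal/mol from the one at B3LYP-D3(BJ)/def2-SVP; the class's median brings it to 7.8 kcal/mol, which is 0.3 kcal/mol off: within the allowance. None of the 80 steps counted is this step.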